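`[N-:8]=[N+:6]=[O:3].COC(=O)C[C:5]#[CH:4]>>COC(=O)C[c:5]1[o:3][n:6][n:8][cH:4]1`

`[N-:8]=[N+:6]=[O:3].c1cc([C:5]#[CH:4])ccn1>>c1cc(-[c:5]2[o:3][n:6][n:8][cH:4]2)ccn1`

The pair shown is made of two reactions of a single class: each time, from left to right as drawn, a 1,3-dipolar cycloaddition of nitrous oxide to an alkyne.

Both the (methoxycarbonyl)methyl member and the 4-pyridyl member start from nitrous oxide, the chain N8-N6-O3, and from a terminal alkyne whose triple bond joins C5 to C4, the carbon that carries hydrogen. On the right-hand side of each reaction stands a single five-membered ring of O3, N6, N8, C4 and C5. Two bonds are new on that side: O3-C5 forms at one end of the chain, and N8-C4 closes the ring at the other. No pair of atoms joined on the left-hand side is separated on the right-hand side. The triple bond C5-C4 and the double bonds O3-N6 and N6-N8 of the left-hand side are gone as drawn, and each of these atom pairs is joined by a ring bond instead. The changed group stands on C5, an atom whose bonds change, on both sides of each reaction. In the (methoxycarbonyl)methyl member, C5 bears a methylene carbon, and the ester group is attached to that carbon. In the 4-pyridyl member, C5 bears a carbon of the pyridine ring, and the ring nitrogen stands opposite that carbon in the six-membered ring.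

A reaction energy is, for both members, the difference between the separate, relaxed molecules of the two sides, left-hand side subtracted from right-hand side; reaction energies are ranked with their signs, the more negative being the lower, and not ranked at 1.0 kcal/mol or less apart; the four reaction energies are electronic energies, computed for the gas phase; at neither level is a structure relaxed again: reactants and products stand as optimised at B3LYP-D3(BJ)/def2-SVP. The reaction energies at B3LYP-D3(BJ)/def2-SVP are -47.6 kcal/mol (the (methoxycarbonyl)methyl member) and -45.2 kcal/mol (the 4-pyridyl member): the (methoxycarbonyl)methyl member is lower in reaction energy by 2.4 kcal/mol. At ωB97M-V/def2-TZVP the (methoxycarbonyl)methyl member shows a reaction energy of -47.7 kcal/mol, the 4-pyridyl member one of -45.6 kcal/mol: a difference of 2.1 kcal/mol, and the (methoxycarbonyl)methyl member lies lower. The 4-pyridyl member's reaction energy less the (methoxycarbonyl)methyl member's equals the energy of an exchange on paper, in which the 4-pyridyl member's reaction runs forwards and the (methoxycarbonyl)methyl member's backwards. The shifts from B3LYP-D3(BJ)/def2-SVP to ωB97M-V/def2-TZVP are -0.1 kcal/mol (the (methoxycarbonyl)methyl member) and -0.4 kcal/mol (the 4-pyridyl member); with its sign, the difference is +2.4 kcal/mol before and +2.1 kcal/mol after the change, 0.3 kcal/mol apart. For 30 counted pairs from 31 reactions of the class, the median shift of a reaction energy is 0.4 kcal/mol in size, the median change of a difference 0.3 kcal/mol; eight in ten differences change by 0.6 kcal/mol or less; for the 13 pairs that can be ranked at B3LYP-D3(BJ)/def2-SVP, the ranking at ωB97M-V/def2-TZVP is the same in 11, reversed in none and too close to call in 2; this pair was itself counted for the class. In the case of one more pair from this class, the difference at B3LYP-D3(BJ)/def2-SVP serves as the estimate at ωB97M-V/def2-TZVP, to within 0.6 kcal/mol eight times out of ten; in 11 of the 13 ranked pairs the lower member stays the same; single reaction energies are shifted more, but less than twice as much: 0.4 kcal/mol against 0.3 kcal/mol in the median; agreement between the two settings is counted; the accuracy of either level is a separate matter. This pair's own difference changes by 0.3 kcal/mol between the two settings, within the rule's 0.6 kcal/mol; at B3LYP-D3(BJ)/def2-SVP as at ωB97M-V/def2-TZVP, the lower reaction energy belongs to the (methoxycarbonyl)methyl member.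

How often such an estimate holds was counted on some computed cases of the class; for further cases it may hold less often.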